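In `CC/[CH:2]=[C:9](\Cl)[CH+][CH:6]=[CH2:8]>>CC[C@@H:2]1[CH2:8][CH+:6]C=[C:9]1Cl` the bond to be made is C8-C2, joining the two ends of the carbon chain; C8-C6 drops to a single bond, and C9-C2 drops to a single bond. As drawn, from left to right, this step is a 4 pi electrocyclic ring closure of a pentadienyl cation. The reactant is an open chain of five carbons in the order C2, C9, an unlabelled methine carbon, C6 and C8, with no ring anywhere in it. As drawn, the formal positive charge stands on the unlabelled central carbon, which bears one hydrogen and links the two double bonds of the chain. One double bond joins C2 to C9, the other joins C6 to C8. The two termini carry different groups. C8 is a methylene end, with two hydrogens and no other substituent. C2 carries one hydrogen and an ethyl group, the sole alkyl substituent on the chain. C9, the inner carbon next to C2, carries the chlorine atom and no hydrogen; C6, the inner carbon next to C8, carries one hydrogen. Across the double bond between C2 and C9 the ethyl group and the chlorine atom are drawn cis, and the central carbon stands trans to the ethyl group. The new bond C8-C2 closes a five-membered carbocycle, in which C2 is a drawn stereocentre bearing hydrogen and the ethyl group, C8 is a ring methylene, C6 now bears the formal positive charge, and C9 keeps its chlorine and has its double bond to the formerly central carbon. On geometries from B3LYP-D3(BJ)/def2-SVP throughout: electronic energies in the gas phase, with barriers from the reactant at its lowest located minimum. From M06-2X/def2-TZVP to ωB97M-V/def2-TZVP this step's barrier goes from 11.6 kcal/mol to 10.3 kcal/mol: by -1.3 kcal/mol. Eight of ten of the 188 steps of its class computed alike show a move between -1.7 kcal/mol and -0.8 kcal/mol, with a median of -1.2 kcal/mol: this step lies inside that span. In eight of ten or more of these steps the class's median, added to the barrier at M06-2X/def2-TZVP, gave the barrier at ωB97M-V/def2-TZVP to within 0.5 kcal/mol: on a next step of the class computed alike allow for that much. For this step too the sum came within the allowance: 10.4 kcal/mol, 0.1 kcal/mol from its barrier at ωB97M-V/def2-TZVP; without the median added the miss is 1.3 kcal/mol; this step is itself among the 188 steps counted.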